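Which of the four ways of joining these two molecules has the lowest barrier?

Good question, and the drawings are the place to begin. One molecule is the diene `F[C:2]([CH:4]=[CH2:6])=[CH2:3]`. Fluorine sits on the inner carbon C2, which is bonded to the methylene end C3 and to the other inner carbon, C4. C4 carries the second methylene end, C6. The other molecule is the dienophile `C[C:9](C=O)=[CH2:7]`. Its C9 bears a methyl group and a formyl group, and its partner in the double bond, C7, is a methylene end.

Each end of the diene has to find a carbon of the dienophile, and there are two ways to pair them. In the meta pairing, C6-C7 and C3-C9 form: `F[C:2]([CH:4]=[CH2:6])=[CH2:3].C[C:9](C=O)=[CH2:7]>>C[C@:9]1(C=O)[CH2:3][C:2](F)=[CH:4][CH2:6][CH2:7]1`. In the para pairing, C3-C7 and C6-C9 form: `F[C:2]([CH:4]=[CH2:6])=[CH2:3].C[C:9](C=O)=[CH2:7]>>C[C@@:9]1(C=O)[CH2:6][CH:4]=[C:2](F)[CH2:3][CH2:7]1`. Each pairing closes a six-membered ring. On every path C4-C2 rises to a double bond, and C6-C4, C2-C3 and C7-C9 each drop to a single bond. Each pairing also goes by two names, endo and exo. Endo means that the formyl group points towards the diene's two inner carbons, and exo means that it points away from them. That makes four paths: endo meta, exo para, exo meta and endo para.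

From the structures alone, one would expect polarity to settle the pairing. The forecaster reasoned that the aldehyde would pull electron density out of the alkene and leave C7 as the electron-poor end. The forecaster reasoned that fluorine on C2 would push density towards the neighbouring terminus C3. The forecaster expected that C3 would pair best with C7, and that C6 would go with C9. The forecaster judged that the para paths would have the lower barriers, and that this would be the main split. The forecaster thought that the exo paths would sit slightly below their endo counterparts.

The setting, unless another is named: electronic energy, ωB97M-V/def2-TZVP//B3LYP-D3(BJ)/def2-SVP, the gas phase, with a barrier measured from the separated molecules. Now the four barriers: the blind forecast that the barriers would rise in the order the exo para path, the endo para path, the exo meta path and the endo meta path stays open: the calculation does not settle it: in rising order of the barrier in electronic energy above the separated molecules at ωB97M-V/def2-TZVP//B3LYP-D3(BJ)/def2-SVP in the gas phase: the endo meta path, 20.8 kcal/mol, and the exo meta path, 20.8 kcal/mol, and the endo para path, 20.9 kcal/mol, and the exo para path, 21.1 kcal/mol, about the same.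

Next come the transition states, each with a ring of six reacting atoms. The bond orders are of Wiberg's kind, in the IAO basis, at B3LYP-D3(BJ)/def2-SVP. Start with the endo meta path. Its saddle point has C6-C7 at 2.01 Å and C3-C9 at 2.67 Å at the transition state of the endo meta path, with a synchronicity of 0.56 at the transition state of the endo meta path. The two forming bonds have made 33% of their change in bond order on average at the transition state of the endo meta path.

Stay with the meta pairing and change the name. The exo meta path has C6-C7 at 2.02 Å and C3-C9 at 2.63 Å at the transition state of the exo meta path, with a synchronicity of 0.62 at the transition state of the exo meta path. The two forming bonds have made 35% of their change in bond order on average at the transition state of the exo meta path.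

Now turn to the para pairing. The exo para path has C6-C9 at 2.66 Å and C3-C7 at 2.03 Å at the transition state of the exo para path, with a synchronicity of 0.60 at the transition state of the exo para path. The two forming bonds have made 34% of their change in bond order on average at the transition state of the exo para path. The endo para path has C6-C9 at 2.68 Å and C3-C7 at 2.04 Å at the transition state of the endo para path, with a synchronicity of 0.55 at the transition state of the endo para path. The two forming bonds have made 32% of their change in bond order on average at the transition state of the endo para path.

Which of the two forming bonds is ahead on each path? For the meta pairing, at the transition state of the endo meta path, C3-C9 is less advanced than C6-C7, and at the transition state of the exo meta path, C6-C7 is further along than C3-C9. For the para pairing, at the transition state of the exo para path, C3-C7 is further along than C6-C9, and at the transition state of the endo para path, C6-C9 is less advanced than C3-C7. As for the position along the path, the transition state is early in all four paths.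

The two pairings end in the products `C[C@@]1(C=O)CCC=C(F)C1` and `C[C@@]1(C=O)CC=C(F)CC1`. What do the four reaction energies look like? In rising order of the reaction energy in electronic energy between the separate, relaxed molecules of the two sides at ωB97M-V/def2-TZVP//B3LYP-D3(BJ)/def2-SVP in the gas phase: the endo para path, -43.9 kcal/mol, and the exo para path, -43.8 kcal/mol, and the endo meta path, -43.3 kcal/mol, and the exo meta path, -43.3 kcal/mol, about the same.

Back to the barriers, to answer your question. Across the series, the calculation gives a range of 0.3 kcal/mol between the lowest and the highest value of the barrier in electronic energy above the separated molecules at ωB97M-V/def2-TZVP//B3LYP-D3(BJ)/def2-SVP in the gas phase in the series. Now look at the two meta paths, which share a product. The barrier in electronic energy above the separated molecules at ωB97M-V/def2-TZVP//B3LYP-D3(BJ)/def2-SVP in the gas phase of the exo meta path and that of the endo meta path lie 0.0 kcal/mol apart, which counts as about the same. The exo meta path and the endo meta path lie too close to name a winner.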